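On the alkene `FC(F)(F)[C:6]1=[CH:1]CCC1`, the trifluoromethyl group sits directly on C6, one end of the ring double bond, and C1 at the other end carries a single hydrogen and a ring methylene. The partner `[CH2:3]=[S+:5][O-:2]` has a methylene end, C3, double-bonded to the sulfur S5. S5 also bears the oxygen O2, with the positive formal charge on S5 and the negative one on O2. Drawn in full, the step is `[CH2:3]=[S+:5][O-:2].FC(F)(F)[C:6]1=[CH:1]CCC1>>FC(F)(F)[C@:6]12CCC[C@H:1]1[O:2][S:5][CH2:3]2`. The step drawn here, read from left to right, is a 1,3-dipolar cycloaddition of a sulfine (a thiocarbonyl oxide) to an alkene. The ring that holds the reacting double bond sits under the dipole's middle atom, and the group on that ring's reacting carbon points away from that atom.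

Two new bonds form, C3-C6 and O2-C1. C6-C1 drops to a single bond, and C3-S5 drops to a single bond. The product `FC(F)(F)[C@]12CCC[C@H]1OSC2` holds a five-membered ring with oxygen and sulfur next to each other, fused to the old carbon ring.

The forecaster reasoned that the trifluoromethyl group would lower the empty orbital of the alkene and pull the barrier down. It also expected a cost at C6, which would end up as a fully substituted carbon. The forecaster judged the sulfine to be a moderately stabilized dipole that should still need activation. The forecaster concluded that these effects would offset each other in part. The forecaster reasoned that the two new sigma bonds would release energy. It expected the weak sulfur-oxygen single bond and the fused rings and the quaternary carbon to give part of that back.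

How high is the climb? The level is ωB97M-V/def2-TZVP//B3LYP-D3(BJ)/def2-SVP in the gas phase and the energies are given in electronic energy, unless something else is named; a barrier is counted from the separated molecules. The calculation finds a 19.5 kcal/mol barrier in electronic energy above the separated molecules at ωB97M-V/def2-TZVP//B3LYP-D3(BJ)/def2-SVP in the gas phase. The blind forecast of 17.0 kcal/mol for the barrier in electronic energy above the separated molecules at ωB97M-V/def2-TZVP//B3LYP-D3(BJ)/def2-SVP in the gas phase lies 2.5 kcal/mol under the calculated value.

The same saddle point can be quoted in other kinds of energy, and each is a correct number for it. Zero-point energy is the vibrational energy that a molecule keeps even at absolute zero. With that term counted, the step shows a 21.2 kcal/mol barrier in electronic energy with zero-point energy above the separated molecules at ωB97M-V/def2-TZVP//B3LYP-D3(BJ)/def2-SVP in the gas phase. Enthalpy comes next, with a 20.4 kcal/mol barrier in enthalpy above the separated molecules at ωB97M-V/def2-TZVP//B3LYP-D3(BJ)/def2-SVP in the gas phase. Free energy brings a 34.6 kcal/mol barrier in free energy (harmonic, 1 atm) above the separated molecules at ωB97M-V/def2-TZVP//B3LYP-D3(BJ)/def2-SVP in the gas phase. Going from electronic energy to free energy (harmonic, 1 atm) at B3LYP-D3(BJ)/def2-SVP in the gas phase raises the barrier, counted from the separated molecules, by 15.1 kcal/mol. The treatment of the low modes is the next choice, and it gives a 34.6 kcal/mol barrier in free energy (low modes after Grimme, 1 atm) above the separated molecules at ωB97M-V/def2-TZVP//B3LYP-D3(BJ)/def2-SVP in the gas phase. The standard state is the last choice. With harmonic modes the step then has a 32.7 kcal/mol barrier in free energy (harmonic, 1 M) above the separated molecules at ωB97M-V/def2-TZVP//B3LYP-D3(BJ)/def2-SVP in the gas phase. With the Grimme treatment the figure is a 32.8 kcal/mol barrier in free energy (low modes after Grimme, 1 M) above the separated molecules at ωB97M-V/def2-TZVP//B3LYP-D3(BJ)/def2-SVP in the gas phase.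

Now to where the step leads. The path ends with a reaction energy in electronic energy between the minima at the two ends of the path at ωB97M-V/def2-TZVP//B3LYP-D3(BJ)/def2-SVP in the gas phase that comes to -33.0 kcal/mol. The same minima also show a reaction energy in electronic energy between the minima at the two ends of the path at B3LYP-D3(BJ)/def2-SVP in the gas phase that comes to -39.1 kcal/mol. The separated molecules give a reaction energy in electronic energy between the separate, relaxed molecules of the two sides at ωB97M-V/def2-TZVP//B3LYP-D3(BJ)/def2-SVP in the gas phase that comes to -38.4 kcal/mol. The blind forecast of -22.0 kcal/mol for the reaction energy in electronic energy between the separate, relaxed molecules of the two sides at ωB97M-V/def2-TZVP//B3LYP-D3(BJ)/def2-SVP in the gas phase lies 16.4 kcal/mol over the calculated value.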